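What can be read off the drawings before any energy is asked for? The diene `[CH2:8]=[CH:4]/[CH:9]=[CH:1]/F` carries a fluorine on its terminal carbon C1, while its other end, C8, is a plain methylene. In the partner `O=C1[CH:6]=[CH:5]C(=O)N1C1CC1` the double bond C5-C6 lies between two carbonyl groups of a five-membered imide ring whose nitrogen bears a cyclopropyl group. C8-C6 forms and C1-C5 forms, C4-C9 rises to a double bond while C4-C8, C1-C9 and C5-C6 drop to single bonds, and the reacting atoms make a ring of six atoms at an endo transition state.

How high should the climb be? The forecaster reasoned that the two carbonyl groups would pull electron density out of the alkene and make it receptive to the diene. It reasoned that fluorine would pull inductively yet give back through its lone pairs, so that it would neither kill nor strongly enhance reactivity. The cyclopropyl group was expected to count for nothing much. For the energy released, the forecaster argued that two pi bonds would be traded for two sigma bonds, and it expected a small penalty from the fluorine's lost conjugation.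

A number needs its convention: energies are given in electronic energy at ωB97M-V/def2-TZVP//B3LYP-D3(BJ)/def2-SVP in the gas phase, unless something else is named, and a barrier is counted from the separated molecules. For this saddle point the calculation gives a barrier of 12.5 kcal/mol in electronic energy above the separated molecules at ωB97M-V/def2-TZVP//B3LYP-D3(BJ)/def2-SVP in the gas phase. On the height, the blind forecast of 15.0 kcal/mol for the barrier in electronic energy above the separated molecules at ωB97M-V/def2-TZVP//B3LYP-D3(BJ)/def2-SVP in the gas phase was 2.5 kcal/mol too high. Across the whole step there is a reaction energy of -49.3 kcal/mol in electronic energy between the separate, relaxed molecules of the two sides at ωB97M-V/def2-TZVP//B3LYP-D3(BJ)/def2-SVP in the gas phase. The blind forecast of -38.0 kcal/mol for the reaction energy in electronic energy between the separate, relaxed molecules of the two sides at ωB97M-V/def2-TZVP//B3LYP-D3(BJ)/def2-SVP in the gas phase was 11.3 kcal/mol too high.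

Which kind of energy is meant? With vibrations included, going from electronic energy to electronic energy with zero-point energy at B3LYP-D3(BJ)/def2-SVP in the gas phase raises the barrier, counted from the separated molecules, by 1.7 kcal/mol. Next, going from electronic energy to enthalpy at B3LYP-D3(BJ)/def2-SVP in the gas phase moves the barrier, counted from the separated molecules, by 0.9 kcal/mol, which counts as about the same. The free energy comes out as a barrier of 27.9 kcal/mol in free energy (harmonic, 1 atm) above the separated molecules at ωB97M-V/def2-TZVP//B3LYP-D3(BJ)/def2-SVP in the gas phase. Soft vibrations can be handled after Grimme: the entropy of each vibration is placed between that of a harmonic oscillator and that of a free rotor, nearer the rotor the softer the vibration, while zero-point energy and enthalpy stay harmonic. That treatment yields a barrier of 28.5 kcal/mol in free energy (low modes after Grimme, 1 atm) above the separated molecules at ωB97M-V/def2-TZVP//B3LYP-D3(BJ)/def2-SVP in the gas phase. With the other standard state the harmonic value is a barrier of 26.0 kcal/mol in free energy (harmonic, 1 M) above the separated molecules at ωB97M-V/def2-TZVP//B3LYP-D3(BJ)/def2-SVP in the gas phase.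

And from where is the count taken? The same saddle point shows a barrier of 14.6 kcal/mol in electronic energy above the complex of the two partners at ωB97M-V/def2-TZVP//B3LYP-D3(BJ)/def2-SVP in the gas phase.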